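`N#C[C:7]1=[CH:10][C@H:8]2[CH:9]=[CH:2][C@:1]1(c1ccccc1)[CH2:11][CH2:3]2`

A phenyl group sits on C1 and a cyano group on C7, the neighbour of C1, in the step as drawn: `N#C[C:7]1=[CH:10][C@H:8]2[CH:9]=[CH:2][C@:1]1(c1ccccc1)[CH2:11][CH2:3]2>>N#C[c:7]1[c:1](-c2ccccc2)[cH:2][cH:9][cH:8][cH:10]1.[CH2:3]=[CH2:11]`. As drawn, from left to right, this step is a retro-Diels-Alder loss of an alkene from a bicyclooctadiene to an arene.

The reactant has two bridgehead carbons, C1 and C8, joined by three bridges. One bridge is the pair of methylene carbons C11 and C3, linked by a single bond. Another is C2 and C9, joined by a double bond, each carrying one hydrogen. The third is C7 and C10, also joined by a double bond; C10 carries one hydrogen. C8 carries one hydrogen as well, and C1 carries none.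

Two molecules stand on the product side. One is a pair of linked benzene rings: the phenyl group of the reactant and a new ring built from the two bridgehead carbons and the two double-bond bridges. The other is ethene, made up of C3 and C11 with their hydrogens.

Two bonds break: C1-C11 and C8-C3, each a single bond from a bridgehead carbon to a methylene carbon. C1 and C8 each have four neighbours in the reactant and three in the product. No pair of atoms that stands apart in the reactant becomes bonded in the products. C3-C11 rises to a double bond. C1-C2, C1-C7, C9-C8 and C8-C10 are drawn single in the reactant and are bonds of the new benzene ring in the product. C2-C9 and C7-C10 are drawn double in the reactant and belong to that ring as well.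

One set of geometries, optimised at B3LYP-D3(BJ)/def2-SVP, serves both levels; each reaction energy is taken between the separate, relaxed molecules of the two sides; the comparison is of electronic energies in the gas phase. For this step the calculation gives a reaction energy of -4.0 kcal/mol at B3LYP-D3(BJ)/def2-SVP and of -10.2 kcal/mol at B3LYP-D3(BJ)/def2-TZVP: the reaction energy shifts by -6.2 kcal/mol. Within the class, over 149 counted steps, shifts run from -6.6 kcal/mol to -5.8 kcal/mol in eight cases of ten, with a median of -6.1 kcal/mol; this step is among those counted and lies inside that span. For a further step of this class, its reaction energy at B3LYP-D3(BJ)/def2-SVP less 6.1 kcal/mol stands for the one at B3LYP-D3(BJ)/def2-TZVP; 0.5 kcal/mol is the margin, that span's farthest reach from its median; that margin is on the change of level alone. This step by the rule: -4.0 kcal/mol less 6.1 kcal/mol comes to -10.1 kcal/mol, where B3LYP-D3(BJ)/def2-TZVP gives -10.2 kcal/mol; the difference, 0.1 kcal/mol, is inside the margin. With the geometries unchanged, a better level, ωB97M-V/def2-TZVP, gives this step a reaction energy of +0.5 kcal/mol.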